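Start with the drawing and look at what sits on the carbons that have to react. One partner is the ylide `C/[N+:9]([CH2-:1])=[CH:5]\C`. Its two reacting ends are C1 and C5, with N9 between them. C1 is a bare methylene end with the formal negative charge as drawn, C5 carries a methyl group, and N9 carries a methyl group of its own. The other partner is the terminal alkyne `C1CC1[C:8]#[CH:3]`. There C3 carries just its hydrogen, and C8 carries the cyclopropyl group.

Each end of the ylide has to bond to one end of the triple bond, and that can be done in two ways. The path named substituted carbon at unsubstituted carbon is `C/[N+:9]([CH2-:1])=[CH:5]\C.C1CC1[C:8]#[CH:3]>>C[N:9]1[CH2:1][C:8](C2CC2)=[CH:3][C@@H:5]1C`. In it, C5-C3 forms and C1-C8 forms. The path named substituted carbon at substituted carbon is `C/[N+:9]([CH2-:1])=[CH:5]\C.C1CC1[C:8]#[CH:3]>>C[N:9]1[CH2:1][CH:3]=[C:8](C2CC2)[C@@H:5]1C`. In that one, C5-C8 forms and C1-C3 forms. Either way C5-N9 drops to a single bond, the triple bond of the alkyne ends up as a double bond, and the product is a ring of five atoms containing N9. The two products differ in where the cyclopropyl group stands: beside the methyl-bearing C5 in one, beside the unsubstituted C1 in the other.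

The forecaster reasoned that the cyclopropyl group and the methyl group would each bias the electrons only weakly. It reasoned that shape should then decide between the pairings. The forecaster expected that joining C5 to C8 would put two substituted carbons next to each other, with the cyclopropyl group pressing on the methyl groups. It argued that joining C5 to C3 would spread the substituents apart. The forecaster expected that the substituted carbon at unsubstituted carbon path would have the lower barrier.

The level is ωB97M-V/def2-TZVP//B3LYP-D3(BJ)/def2-SVP in the gas phase and the energies are given in electronic energy, unless something else is named; a barrier is counted from the separated molecules. The blind forecast that the substituted carbon at unsubstituted carbon path would have the lower barrier does not hold: the barrier in electronic energy above the separated molecules at ωB97M-V/def2-TZVP//B3LYP-D3(BJ)/def2-SVP in the gas phase on the substituted carbon at substituted carbon path, -1.0 kcal/mol, and that on the substituted carbon at unsubstituted carbon path, -0.7 kcal/mol, are about the same.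

Next come the geometries. At both transition states the reacting atoms form a ring of five atoms. Take the pairing of C5 with C3 and C1 with C8. C1-C8 at the transition state of the substituted carbon at unsubstituted carbon path, 2.58 Å, is longer than C5-C3, 2.54 Å. How far has each new bond come? By bond order is meant the Wiberg bond order in the IAO basis, at B3LYP-D3(BJ)/def2-SVP. C5-C3 stands at 16% of its change in bond order at the transition state of the substituted carbon at unsubstituted carbon path, and C1-C8 stands at 15% of its change in bond order. At the transition state of the substituted carbon at unsubstituted carbon path, C5-C3 and C1-C8 are about equally far along.

Now the other pairing, with C5 on C8 and C1 on C3. C5-C8 at the transition state of the substituted carbon at substituted carbon path, 2.58 Å, is longer than C1-C3, 2.54 Å. In terms of bond order, C5-C8 stands at 15% of its change in bond order at the transition state of the substituted carbon at substituted carbon path, and C1-C3 stands at 17% of its change in bond order. At the transition state of the substituted carbon at substituted carbon path, C1-C3 and C5-C8 are about equally far along.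

Where on the path do the two saddle points sit? The transition state is early in both paths.

What gap separates the two barriers? The barrier in electronic energy above the separated molecules at ωB97M-V/def2-TZVP//B3LYP-D3(BJ)/def2-SVP in the gas phase of the substituted carbon at unsubstituted carbon path and that of the substituted carbon at substituted carbon path lie 0.3 kcal/mol apart, which counts as about the same. The substituted carbon at substituted carbon path and the substituted carbon at unsubstituted carbon path lie too close to name a winner.

And the products? Both rings hold the same atoms, with the cyclopropyl group in a different place. The reaction energy in electronic energy between the separate, relaxed molecules of the two sides at ωB97M-V/def2-TZVP//B3LYP-D3(BJ)/def2-SVP in the gas phase on the substituted carbon at substituted carbon path, -91.4 kcal/mol, and that on the substituted carbon at unsubstituted carbon path, -91.3 kcal/mol, are about the same.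

How do the barriers look with the method used for the geometries? The barrier in electronic energy above the separated molecules at B3LYP-D3(BJ)/def2-SVP in the gas phase on the substituted carbon at substituted carbon path, -3.0 kcal/mol, and that on the substituted carbon at unsubstituted carbon path, -2.6 kcal/mol, are about the same.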